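The first thing a forecaster would fix on is the pairing of a thiophene ring on one molecule with two cyano groups on the other. The step on our board is `c1csc(/[CH:7]=[CH:9]/[CH:1]=[CH2:5])c1.N#C/[CH:8]=[CH:3]\C#N>>N#C[C@@H:8]1[CH2:5][CH:1]=[CH:9][C@H:7](c2cccs2)[C@@H:3]1C#N`. As drawn, from left to right, this step is a Diels-Alder reaction. Partner A is `[CH2:5]=[CH:1]/[CH:9]=[CH:7]/c1cccs1`, which bears C1, C5, C7 and C9, and partner B is `N#C/[CH:8]=[CH:3]\C#N`, which bears C3 and C8.

Let us read the drawing slowly before anyone reaches for a number. C7 carries the thiophene ring, and C5 is a bare methylene end. C3 and C8 each carry a cyano group, and the two cyano groups stand on the same side of the double bond. Two bonds form, C5-C8 and C7-C3, so a six-membered ring closes in the product. C1-C9 rises to a double bond. C5-C1 and C9-C7 each drop to a single bond, and C8-C3 drops to a single bond as well.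

Now we follow the forecaster, who had only these structures in view. The forecaster reasoned that the thienyl group would push electron density into partner A. It thought the two cyano groups would pull density out of partner B. The occupied orbital of partner A and the empty orbital of partner B should then lie close in energy. The forecaster concluded that the barrier should sit below that of the unsubstituted parent reaction.

The two ends of partner A were the next concern. The forecaster reasoned that the ring would place the largest coefficient of the occupied orbital on C5. It concluded that C5-C8 would be the more advanced bond. It expected C7-C3 to be clearly longer, because the thienyl group should stabilise partial positive character at C7. The forecaster inferred that the transition state would be early, since the step should be strongly exothermic and both bonds should still be long there.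

So we turn to the calculation and begin with the geometry of the saddle point, which has a single imaginary frequency of 439i cm-1. Take the methylene end: the optimised structure has C5-C8 at 2.07 Å at the transition state. The forecast of 2.15 Å for C5-C8 turned out 0.08 Å too long, which counts as a hit. At the thienyl end, the same structure has C7-C3 at 2.48 Å. The forecast of 2.45 Å for C7-C3 turned out 0.03 Å too short, which counts as a hit. For scale, we look along the path to C5-C8 at 1.54 Å at the product end of the path and C7-C3 at 1.56 Å.

Lengths alone leave open how far the bonding has come, so we add a second measure. Here by bond order is meant the Wiberg bond order in the IAO basis, by charge the IAO charge, at B3LYP-D3(BJ)/def2-SVP. The saddle point carries a C5-C8 bond order of 0.46 at the transition state and a C7-C3 bond order of 0.24. In the chain of partner A we read a C1-C9 bond order of 1.45, a C5-C1 bond order of 1.38 and a C9-C7 bond order of 1.39. The old double bond of partner B stands with a C8-C3 bond order of 1.34.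

How far along is that? C5-C8 has covered 46% of the way to its product bond order, and C7-C3 has covered 25% of the way to its product bond order. The two forming bonds have made 36% of their change in bond order on average. The blind forecast that the transition state would be early holds: the transition state is early.

What passes between the two molecules on the way there? Partner A has given up 0.23 e of charge at the transition state, and partner B has taken up 0.23 e of charge at the transition state.

Now the energies. The level is ωB97X-D/def2-SVP//B3LYP-D3(BJ)/def2-SVP in the gas phase, the energies are given in electronic energy and a barrier is counted from the separated molecules, unless something else is named. We start with the orbitals of the separate partners and write up the HOMO of partner A at -5.6 eV at B3LYP-D3(BJ)/def2-SVP and the LUMO of partner B at -3.2 eV at B3LYP-D3(BJ)/def2-SVP. The gap from the HOMO of partner A to the LUMO of partner B at B3LYP-D3(BJ)/def2-SVP, 2.5 eV, is smaller than the gap from the HOMO of partner B to the LUMO of partner A at B3LYP-D3(BJ)/def2-SVP, 6.8 eV.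

Next we ask what the saddle-point shapes cost each partner. The electronic distortion energy of partner A at B3LYP-D3(BJ)/def2-SVP in the gas phase, 20.5 kcal/mol, is larger than that of partner B, 12.3 kcal/mol. Beside these stands an electronic interaction energy of -23.5 kcal/mol between the two distorted partners at the transition state at B3LYP-D3(BJ)/def2-SVP in the gas phase. Over the whole step the calculation gives a reaction energy of -48.2 kcal/mol at ωB97X-D/def2-SVP//B3LYP-D3(BJ)/def2-SVP in the gas phase, in electronic energy, between the separate, relaxed molecules of the two sides.

That leaves the climb itself, and we write two figures on the board. The geometry's own functional yields a 9.2 kcal/mol barrier at B3LYP-D3(BJ)/def2-SVP in the gas phase, in electronic energy, above the separated molecules. The figure we work with is a 13.0 kcal/mol barrier at ωB97X-D/def2-SVP//B3LYP-D3(BJ)/def2-SVP in the gas phase, in electronic energy, above the separated molecules. The blind forecast of 14.0 kcal/mol for the barrier in electronic energy above the separated molecules at ωB97X-D/def2-SVP//B3LYP-D3(BJ)/def2-SVP in the gas phase turned out 1.0 kcal/mol too high, which counts as a hit.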